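`O[C:1](=[O:4])[CH3:6].C[C:7](C)=[C:2]=N`

Let us draw the ring in which the bonds change: C2, H6, C6, C1, O4, C7, six reacting atoms closing on themselves at the saddle point. The two molecules that bring these atoms are `O[C:1](=[O:4])[CH3:6]` and `C[C:7](C)=[C:2]=N`, and what comes out is `[H]/N=[CH:2]\[C:7](C)(C)[O:4][C:1](O)=[CH2:6]`.

We read the changes off the drawn structures. The methyl carbon C6 gives up its hydrogen, so C6-H6 breaks. That hydrogen goes to the central carbon of the other molecule, where H6-C2 forms. The carbonyl oxygen reaches for the carbon that bears the two methyl groups, and O4-C7 forms. Around the ring the remaining bonds adjust. C6-C1 rises to a double bond. C1-O4 drops to a single bond. C7-C2 drops to a single bond.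

How high does this saddle point lie, and by how much does the answer differ from one level to another? We fix our convention before any energy goes on the board: barriers are counted from the separated molecules; unless something else is named they are given in electronic energy, in the gas phase, at B3LYP-D3(BJ)/def2-SVP. The saddle point and the minima on both sides are optimised there, and each other level is a single point on those structures.

We take the shifts before the barriers themselves, beginning with the level that keeps the basis set of the geometry. What does leaving the geometry's own level do here? Set against B3LYP-D3(BJ)/def2-SVP, B3LYP/def2-SVP//B3LYP-D3(BJ)/def2-SVP raises the barrier, counted from the separated molecules, by 7.1 kcal/mol, both in electronic energy in the gas phase.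

Next on the board is a level with another basis set. Set against B3LYP-D3(BJ)/def2-SVP, M06-2X/def2-TZVP//B3LYP-D3(BJ)/def2-SVP raises the barrier, counted from the separated molecules, by 10.6 kcal/mol, both in electronic energy in the gas phase.

One level remains. Set against B3LYP-D3(BJ)/def2-SVP, ωB97M-V/def2-TZVP//B3LYP-D3(BJ)/def2-SVP raises the barrier, counted from the separated molecules, by 9.3 kcal/mol, both in electronic energy in the gas phase.

Now we write the barriers themselves beside the ring, in the same order of levels. In the calculation, the barrier in electronic energy above the separated molecules in the gas phase, always with the saddle point and the minima on both sides as optimised at B3LYP-D3(BJ)/def2-SVP, comes to 48.3 kcal/mol at B3LYP-D3(BJ)/def2-SVP, 55.4 kcal/mol at B3LYP/def2-SVP, 58.9 kcal/mol at M06-2X/def2-TZVP and 57.5 kcal/mol at ωB97M-V/def2-TZVP.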